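`C=[CH2:2].ON(O)[C:1](O)=[O:4]`

Which bonds are made and broken at C1, C2, O4 and H2 in the step `C=[CH2:2].ON(O)[C:1](O)=[O:4]>>C=[CH:2][C:1](O)(N(O)O)[OH:4]`?

In this step, as in every member of its class, a carbon-carbon bond forms, a hydrogen-oxygen bond forms, a carbon-hydrogen bond breaks and a carbon-oxygen double bond becomes a single bond; the members are steps that start from two molecules, all from a public data set and recomputed here. Of a structure only the changing bonds, and which of them have an atom in common, decide on membership; 10 non-hydrogen atoms is the largest member's size.

One molecule is ethene, `C=[CH2:2]`: two carbons joined by a double bond, each bearing two hydrogens. C2 is one of these carbons, and H2 is one of its hydrogens. The other molecule, `[O:4]=[C:1](O)N(O)O`, is built around C1, a carbon with no hydrogen on it. C1 carries three groups: O4 as a doubly bonded oxygen, a hydroxyl group, and a nitrogen that bears two hydroxyl groups of its own. Neither molecule carries a formal charge. The new C1-C2 bond joins the two molecules, carbon to carbon. The C2-H2 bond breaks, and the former H2 is bound to O4 in the new O4-H2 bond. C1-O4 drops to a single bond. At the saddle point, C1, C2, H2 and O4 form a ring of four atoms. In the product, `C=[CH:2][C:1](O)([OH:4])N(O)O`, C1 bears four single bonds: to the vinyl group, whose attached carbon is C2, to two hydroxyl groups, of which one is O4 with the former H2, and to the nitrogen with its two hydroxyl groups. C2 now bears C1, one hydrogen and its doubly bonded carbon neighbour.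

In this class two molecules meet at the saddle point; level, geometries and harmonic frequencies: B3LYP-D3(BJ)/def2-SVP; ideal gases, 298.15 K, 1 atm each; barriers count from the separated molecules. From electronic to Gibbs free energy a barrier adds three changes: zero-point energy, thermal enthalpy, and entropy times minus the temperature. The electronic barrier of this step, 68.9 kcal/mol, becomes 77.7 kcal/mol in free energy: the correction amounts to +8.8 kcal/mol. Taken alone the entropy term amounts to +11.8 kcal/mol; joining two freely moving molecules into one unit at the saddle point trades translation and rotation for vibration. Among 86 steps of this class the correction runs from +7.4 kcal/mol to +10.7 kcal/mol in four cases of five, with +9.3 kcal/mol as its median; the step told here lies inside that range. For a further step of the class: its electronic barrier plus 9.3 kcal/mol, margin 1.9 kcal/mol: enough in at least four of five counted steps. The rule's answer for this step is 78.2 kcal/mol, the calculated barrier 77.7 kcal/mol; they part by 0.5 kcal/mol: inside the margin.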